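I start with what is drawn: `[CH3:7][OH:1].C1CC[C:2](=[O:6])C1>>[CH2:7]=[O:1].C1CC[CH:2]([OH:6])C1`. On the left, C7 bears O1 and H7, and O1 bears H1. So one carbon carries the hydroxyl group, and both moving hydrogens sit on that small molecule. The partner on the right is a five-membered ring. Its carbonyl group is C2 with O6 on it. C2 has ring carbons on both sides. As drawn, from left to right, this step is an uncatalysed transfer of two hydrogens from an alcohol to a carbonyl group.

I list the bonds. Two form: H7-C2 and H1-O6. Two break: H7-C7 and O1-H1. C7-O1 rises to a double bond. C2-O6 drops to a single bond. That is the full ledger, and I commit to it.

From the structures, one would expect a single cyclic arrangement to carry both hydrogens. The forecaster concluded that one transition state would serve both transfers, and it expected a path with one stage. The forecaster reasoned that moving H1 between two oxygens would be cheap. It thought that moving H7 between two carbons would cost the real energy. So the forecaster expected O1-H1 to change before H7-C7. The forecaster reasoned that no metal would be there to hold the two oxygens. It argued that the shift of H7 would be costly for that reason, and it guessed a figure for the barrier. The forecaster reasoned that the step would be uphill, and it concluded that the transition state would be late.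

Now I walk the path. I fix my terms at this point. Unless something else is named, an energy here is an electronic energy at B3LYP-D3(BJ)/def2-SVP in the gas phase, and a barrier is counted from the complex of the two partners. By bond order is meant the Wiberg bond order in the IAO basis.

H7 and H1 are the atoms I watch now. 23% into the stretch of the path in which the bonds change, the electronic energy at B3LYP-D3(BJ)/def2-SVP in the gas phase stands at 22.8 kcal/mol above the complex of the two partners; H7-C2 is 1.68 Å long (bond order 0.11), H1-O6 is 1.46 Å long (0.17), H7-C7 is 1.12 Å long (0.84), O1-H1 is 0.99 Å long (0.70).

Where does the transition state lie? The transition state lies at 44% of the stretch of the path in which the bonds change. As to its position, the blind forecast that the transition state would be late does not hold: judged by how far the bond changes have come, the transition state is central.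

How high is the saddle point? The calculation gives a barrier of 37.4 kcal/mol in electronic energy above the complex of the two partners at B3LYP-D3(BJ)/def2-SVP in the gas phase. The better functional and basis set give a barrier of 42.3 kcal/mol in electronic energy above the complex of the two partners at ωB97M-V/def2-TZVP//B3LYP-D3(BJ)/def2-SVP in the gas phase. The blind forecast of 45.0 kcal/mol for the barrier in electronic energy above the complex of the two partners at B3LYP-D3(BJ)/def2-SVP in the gas phase was 7.6 kcal/mol too high.

Do the bonds change together or one after the other? Along the path H1-O6 and H7-C2 change together. The blind forecast that the path would run in one stage holds: the path has a single stage. For the two breaking bonds, the forecast that O1-H1 would change before H7-C7 along the path stays open: the calculation does not settle it.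

Then I look at H7-C7 and O1-H1. 73% into the stretch of the path in which the bonds change, the electronic energy at B3LYP-D3(BJ)/def2-SVP in the gas phase stands at 28.0 kcal/mol above the complex of the two partners; H7-C2 is 1.12 Å long (bond order 0.80), H1-O6 is 0.98 Å long (0.75), H7-C7 is 1.66 Å long (0.13), O1-H1 is 1.61 Å long (0.12).

At 73% of that stretch the path is not yet at its end: the energy there lies 12.5 kcal/mol above the minimum at the product end of the path. In the calculation the step has a reaction energy in electronic energy between the minima at the two ends of the path at B3LYP-D3(BJ)/def2-SVP in the gas phase that comes to 15.5 kcal/mol.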